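As drawn in the step `C[C@@H:7]([CH:1]=O)[NH:2][NH:3]N>>[H]/[N:2]=[CH:7]/C.N[NH:3][CH:1]=O`, C7 bears a methyl group and one hydrogen, and it is joined to the formyl carbon C1 and to the nitrogen N2. What is called its class here: steps of two public data sets, computed anew, whose bonds form, break and change in order between the same elements and in the same pattern as this one's. The reactant `C[C@@H:7]([CH:1]=O)[NH:2][NH:3]N` is an open-chain aldehyde, and C7, the carbon next to its formyl group, is a stereocentre as drawn. C1 bears the formyl oxygen and one hydrogen. N2 bears one hydrogen and is joined to N3, which bears one hydrogen and a terminal amino group, so three nitrogen atoms stand in an unbranched chain on C7. The four reacting atoms are C1, C7, N2 and N3, and all four are neutral as drawn. Two bonds break, C7-C1 and N2-N3. One bond forms, N3-C1, and C7-N2 rises to a double bond. The formyl carbon is thereby bonded to N3 in place of C7, and the chain of nitrogens is cut between N2 and N3. The carbon-oxygen double bond at C1, the methyl group on C7 and the terminal amino group on N3 appear unaltered on both sides of the arrow. The hydrogens on C1, C7, N2 and N3 also stay on those atoms. At the saddle point the reacting atoms form a ring of four atoms, C1, C7, N2 and N3. One molecule gives two: `[H]/[N:2]=[CH:7]/C`, an imine in which C7 and N2 share the new double bond, and `N[NH:3][CH:1]=O`, the hydrazide of formic acid, in which N3 bears the formyl carbon C1 through the new bond. Geometries from B3LYP-D3(BJ)/def2-SVP; on them electronic energies in the gas phase, barriers from the minimum at the reactant end of the path. The barrier of this step: 62.3 kcal/mol at M06-2X/def2-TZVP; 61.1 kcal/mol at ωB97M-V/def2-TZVP; the move, -1.2 kcal/mol. Eight of ten of the 48 steps of its class computed alike show a move between -1.9 kcal/mol and 0.0 kcal/mol, with a median of -1.0 kcal/mol: this step lies inside that span. A next step of this class computed alike: its barrier at M06-2X/def2-TZVP plus the class's median, give or take 1.0 kcal/mol, is what to expect at ωB97M-V/def2-TZVP: it held in eight of ten or more of these steps. For this step the sum is 61.3 kcal/mol and the barrier at ωB97M-V/def2-TZVP 61.1 kcal/mol: 0.2 kcal/mol apart, within the allowance; taken as it is, the barrier at M06-2X/def2-TZVP misses that at ωB97M-V/def2-TZVP by 1.2 kcal/mol; this step is itself among the 48 steps counted.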